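Notes to self: start with what sits on the reacting atoms in `Fc1ccc([N:1]=[N+:9]=[N-:7])cc1.C[C:4]#[C:3]C=O>>C[c:4]1[n:7][n:9][n:1](-c2ccc(F)cc2)[c:3]1C=O`. As drawn, from left to right, this step is a 1,3-dipolar cycloaddition of an azide to an alkyne.

The azide, `[N-:7]=[N+:9]=[N:1]c1ccc(F)cc1`, is a chain of three nitrogens, N1, N9 and N7, attached to a benzene ring through N1. That ring carries a fluorine on the carbon opposite the one bonded to N1. As drawn, N9 holds the formal plus charge and N7 the formal minus charge. N1 and N7 are the two ends of the chain: N1 bears the fluorophenyl group, and N7 is bonded to N9 alone.

The alkyne, `C[C:4]#[C:3]C=O`, has four carbons in a row. C3 and C4 are the two carbons of the triple bond. C4 bears a methyl group and C3 bears an aldehyde group, and neither carries a hydrogen. The two ends of the azide differ and the two ends of the alkyne differ, which means two pairings can be drawn. This reaction is the one that joins the substituted nitrogen to the aldehyde-bearing carbon.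

Two bonds form: N1-C3 and N7-C4. No bond breaks. C3-C4, a triple bond in the alkyne, remains as a ring bond in the product, and N9-N7, drawn double in the azide, is a ring bond there too. Every atom of the two molecules ends up in the product, and nothing leaves.

What is new in `C[c:4]1[n:7][n:9][n:1](-c2ccc(F)cc2)[c:3]1C=O` is a five-membered ring of three nitrogens and two carbons, a triazole. In it N1 bears the fluorophenyl group, C3 the aldehyde group and C4 the methyl group, while N9 and N7 carry no substituent. The carbon-oxygen double bond, the methyl group and the fluorine are drawn unchanged on both sides.

Both barriers count from the separated molecules, at B3LYP-D3(BJ)/def2-SVP, with geometries and harmonic frequencies of that level, as ideal gases at 298.15 K and 1 atm each; in this class two molecules meet at the saddle point. Added here are the changes in zero-point energy and thermal enthalpy and the entropy term, which is minus the temperature times the change in entropy. 12.0 kcal/mol in electronic energy, 25.8 kcal/mol in free energy: a correction of +13.8 kcal/mol. The entropy term alone comes to +13.4 kcal/mol: at the saddle point two molecules move as one unit, and free motion has turned into vibration. 132 reactions counted for the class: a median correction of +12.4 kcal/mol, four in five between +11.5 kcal/mol and +14.1 kcal/mol; here it lies inside that range. A margin of 1.7 kcal/mol around the electronic barrier plus 12.4 kcal/mol took in at least four in five of these reactions: keep it for a further reaction. Here: 24.4 kcal/mol by the sum, 25.8 kcal/mol by the calculation: 1.4 kcal/mol apart, inside the margin.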